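`C=[C:8]([O:7]C)[CH2:2][C:1](=C)C`

The forecaster pictured a migration at the first look: O7 would leave C8 for C1 across a four-center ring, and C1-C2 would be cut on the way.

The reactant is `C=[C:8]([O:7]C)[CH2:2][C:1](=C)C`. Here C8 bears O7, a terminal methylene and C2. O7 carries a methyl group, and C2 links C8 to C1, which bears a methyl group and a methylene of its own. The products are `C=[C:8]=[CH2:2]` and `C=[C:1](C)[O:7]C`. C1-O7 forms, C1-C2 and C8-O7 break, and C8-C2 rises to a double bond. The reacting atoms O7, C8, C2 and C1 form a ring of four atoms at the transition state.

What would such a step cost? The forecaster reasoned that a thermal migration across a four-center ring would be electronically unfavorable when concerted and suprafacial. It thought the oxygen could carry its lone pair across, and it thought the methyl group on C1 would help a little. The loss of enol-ether conjugation and the small ring of the saddle point should work against the step all the same. The forecaster concluded that these costs would outweigh the help, and it guessed a barrier on that footing.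

Where on the path should the saddle point lie? The forecaster reasoned that the step would be uphill, since an allene should be a higher-energy arrangement than an alkene plus an enol ether. It argued that an uphill step with a four-center geometry would put the saddle point toward the product side. The forecaster expected a late transition state, with C8-O7 already long and C1-O7 on its way to forming. It guessed a distance for each of these two bonds accordingly.

How high does the calculation put the step? Unless something else is named, an energy here is an electronic energy at B3LYP-D3(BJ)/def2-SVP in the gas phase, and a barrier is counted from the minimum at the reactant end of the path. For the whole step the calculation gives a 37.2 kcal/mol reaction energy in electronic energy between the minima at the two ends of the path at B3LYP-D3(BJ)/def2-SVP in the gas phase. The climb itself comes out as a 97.6 kcal/mol barrier in electronic energy above the minimum at the reactant end of the path at B3LYP-D3(BJ)/def2-SVP in the gas phase. The blind forecast of 52.0 kcal/mol for the barrier in electronic energy above the minimum at the reactant end of the path at B3LYP-D3(BJ)/def2-SVP in the gas phase came out 45.6 kcal/mol too low.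

What do the distances in the ring look like? For the new bond the path runs to a C1-O7 distance of 1.37 Å at the product end of the path, and the optimised structure has a C1-O7 distance of 1.58 Å at the transition state. The forecast of 1.90 Å for C1-O7 came out 0.32 Å too long.

The old carbon-oxygen bond is the next question. It starts from a C8-O7 distance of 1.36 Å at the reactant end of the path and reaches a C8-O7 distance of 1.49 Å at the transition state. The forecast of 2.00 Å for C8-O7 came out 0.51 Å too long.

What of the carbon-carbon bond that is cut? Its two values are a C1-C2 distance of 1.52 Å at the reactant end of the path and a C1-C2 distance of 2.21 Å at the transition state.

Where does the charge go as the ring forms? Bond orders are Wiberg bond orders in the IAO basis and charges are IAO charges. For the migrating oxygen, compare O7 with a charge of -0.32 e at the reactant end of the path and O7 with a charge of -0.17 e at the transition state. For the carbon that receives it, compare C1 with a charge of 0.04 e at the reactant end of the path and C1 with a charge of 0.20 e at the transition state. For the methylene carbon between the two ends of the ring, compare C2 with a charge of -0.25 e at the reactant end of the path and C2 with a charge of -0.48 e at the transition state.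

How far has each bond come at the saddle point? The optimised structure has C1-O7 with a bond order of 0.67, C1-C2 with a bond order of 0.35 and C8-O7 with a bond order of 0.78. Next to them stands C8-C2 with a bond order of 1.25. C1-O7 has covered 65% of the way to its product bond order, and C1-C2 has covered 65% of the way to its product bond order. C8-O7 has covered 27% of the way to its product bond order. On average the three forming and breaking bonds stand at 52% of their change in bond order. The blind forecast that the transition state would be late does not hold: the saddle point is central.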